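`O=[c:2]1[o:9][n:1][c:5](-[c:4]2ccc(Oc3ccccc3)cc2)[o:8]1`

Start with what sits around the ring. The reactant has one five-membered ring, and it holds a carbonyl group and an aryl group. C2 is the carbonyl carbon, and it stands between O8 and O9. O9 is bonded to N1, N1 is double-bonded to C5, and C5 closes the ring through O8. C5 also carries the aryl carbon C4, and that aryl ring has a phenoxy group para to C4.

The step as drawn is `O=[c:2]1[o:9][n:1][c:5](-[c:4]2ccc(Oc3ccccc3)cc2)[o:8]1>>O=[C:2]=[O:9].c1ccc(Oc2cc[c:4]([N:1]=[C:5]=[O:8])cc2)cc1`. As drawn, from left to right, this step is a loss of carbon dioxide from a dioxazolone to an isocyanate (the Lossen type). Three bonds break here: C4-C5, N1-O9 and C2-O8. One bond forms, C4-N1. So the aryl group moves from C5 to N1, and C2 leaves with O9 and its carbonyl oxygen as carbon dioxide. What remains is C5, N1 and O8 in the isocyanate, with the aryl group on N1.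

The forecaster reasoned that N1-O9 is the weakest link and that ring opening there should lead the motion. The aryl group should then cross to N1 only once the ring was essentially gone. The forecaster concluded that the saddle point should sit at the ring rupture, roughly midway along the path. The forecaster expected the aryl shift on the far side of that saddle point, which would give a path in two stages. The forecaster assumed that moderate heating would be enough for this ring, and it guessed a barrier from that.

Now to the calculation and its terms. What follows is electronic energy at B3LYP-D3(BJ)/def2-SVP in the gas phase wherever nothing else is named, with each barrier counted from the minimum at the reactant end of the path. Bond orders are Wiberg bond orders in the IAO basis.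

The two ring bonds to look at on the climb are N1-O9 and C2-O8. 24% into the stretch of the path in which the bonds change, the electronic energy at B3LYP-D3(BJ)/def2-SVP in the gas phase stands at 38.4 kcal/mol above the minimum at the reactant end of the path; C4-N1 is 2.22 Å long (bond order 0.10), C4-C5 is 1.51 Å long (0.91), N1-O9 is 1.82 Å long (0.55), C2-O8 is 1.87 Å long (0.42).

Where does the transition state lie? The transition state comes at 32% of the stretch of the path in which the bonds change. The blind forecast that the transition state would be central holds: judged by how far the bond changes have come at the transition state, 44% on average (under 40% early, over 60% late), the transition state is central; the per cent of the stretch says where it lies on the way, which is another measure.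

How high is that saddle point? In the calculation the height is a barrier of 44.6 kcal/mol in electronic energy above the minimum at the reactant end of the path at ωB97M-V/def2-TZVP//B3LYP-D3(BJ)/def2-SVP in the gas phase. The path itself has a barrier of 41.5 kcal/mol in electronic energy above the minimum at the reactant end of the path at B3LYP-D3(BJ)/def2-SVP in the gas phase. The blind forecast of 33.0 kcal/mol for the barrier in electronic energy above the minimum at the reactant end of the path at B3LYP-D3(BJ)/def2-SVP in the gas phase lies 8.5 kcal/mol under the calculated value.

Do the bonds change together or one after the other? The blind forecast that the path would run in two stages does not hold: along the path the bonds change in one stage. The forecast that N1-O9 would change before C4-N1 along the path holds: along the path N1-O9 changes before C4-N1. In the ring, C2-O8 is half changed at 20% of the stretch of the path in which the bonds change, and N1-O9 is half changed at 26% of that stretch. So the guess that N1-O9 would lead the motion does not hold within the ring: by this measure C2-O8 changes first. At the aryl carbon, C4-N1 is half changed at 55% of that stretch, and C4-C5 is half changed at 59% of that stretch. For the two bonds at C4, at the transition state, C4-C5 and C4-N1 are about equally far along.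

Now look again at C4-N1 and C4-C5. 75% into the stretch of the path in which the bonds change, the electronic energy at B3LYP-D3(BJ)/def2-SVP in the gas phase stands at 2.3 kcal/mol above the minimum at the reactant end of the path; C4-N1 is 1.53 Å long (bond order 0.81), C4-C5 is 1.80 Å long (0.27), N1-O9 is 2.59 Å long (0.00), C2-O8 is 2.44 Å long (0.02). At 75% of that stretch the path is not yet at its end: the energy there lies 46.6 kcal/mol above the minimum at the product end of the path. The step as a whole has a reaction energy in electronic energy between the minima at the two ends of the path at B3LYP-D3(BJ)/def2-SVP in the gas phase that comes to -44.3 kcal/mol.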